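Start from the groups on the reacting atoms, as drawn: `CS[CH:6]=[C:7]=O.CCO[CH:5]=[CH2:1]>>CCO[C@@H:5]1[C:7](=O)[C@@H:6](SC)[CH2:1]1`. The step drawn here, read from left to right, is a [2+2] cycloaddition of a ketene with an alkene to a cyclobutanone.

The ketene partner has a row of three heavy atoms, C6, C7 and an oxygen, joined by two double bonds. C6 carries one hydrogen and a methylthio group, attached through its sulfur. C7 carries no hydrogen and no substituent: its only neighbours are C6 and the oxygen. The alkene partner is ethyl vinyl ether. C5 carries one hydrogen and an ethoxy group, attached through its oxygen, and C1 is a methylene end with two hydrogens and no other group. Neither partner has a ring. Each brings one carbon-carbon double bond to the reaction: C6-C7 in the ketene, C5-C1 in the ether. Sulfur stands on C6, and the ether oxygen stands on C5.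

Two bonds form, and neither partner loses an atom. C6-C1 is a new bond, joining the sulfur-bearing ketene carbon to the methylene end. C7-C5 is the other new bond, joining the ketene's carbonyl carbon to the ethoxy-bearing carbon. C6-C7 drops to a single bond, and C5-C1 drops to a single bond. The carbon-oxygen double bond on C7 stands in the product as drawn, and the methylthio and ethoxy groups keep their attachments.

What is new in the product is a four-membered carbon ring, running C5, C7, C6, C1. It has a ketone at C7, flanked by C6 with its methylthio group and C5 with its ethoxy group. C1 is a ring methylene linking C5 and C6, and C5 and C6 are now stereocentres, each with one hydrogen.

Both barriers count from the separated molecules, at B3LYP-D3(BJ)/def2-SVP, with geometries and harmonic frequencies of that level, as ideal gases at 298.15 K and 1 atm each; in this class two molecules meet at the saddle point. From electronic to Gibbs free energy a barrier adds three changes: zero-point energy, thermal enthalpy, and entropy times minus the temperature. In electronic energy 17.6 kcal/mol, in free energy 32.3 kcal/mol: this reaction's correction comes to +14.7 kcal/mol. Two molecules become one unit at the saddle point, so free motion turns into vibration: the entropy term alone comes to +14.1 kcal/mol. 86 reactions of the class are counted: their median correction is +14.1 kcal/mol, and four of five run from +12.9 kcal/mol to +14.9 kcal/mol; here it lies inside that range. Adding 14.1 kcal/mol to the electronic barrier of each of these reactions gave the one in free energy to within 1.2 kcal/mol in at least four cases in five: the margin to keep. For this reaction the sum is 31.7 kcal/mol, the computed barrier 32.3 kcal/mol: a gap of 0.6 kcal/mol, inside the margin. On the same geometries the more reliable ωB97M-V/def2-TZVP gives this step an electronic barrier of 25.3 kcal/mol.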